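The one bond that has to break in `CO[C@H:4]1[C:3](=O)[CH:9]=[C:1]1c1cccc(C#N)c1>>CO/[CH:4]=[C:1](\c1cccc(C#N)c1)[CH:9]=[C:3]=O` is C3-C4, and the atoms joined by every other bond stay joined. The step drawn here, read from left to right, is an electrocyclic ring opening of a cyclobutenone to a vinylketene. The reactant holds a four-membered ring with one carbon-carbon double bond. C4 carries the methoxy group and a hydrogen, C3 is the carbonyl carbon, C9 carries a hydrogen, and C1 carries the cyanophenyl group. Across the ring the drawing changes as well: C1-C4 rises to a double bond, C3-C9 rises to a double bond, and C9-C1 drops to a single bond. The drawn product is an open chain that runs from C4 through C1 and C9 to C3. C4 is drawn as a stereocentre in the reactant. In the product the same atom is a vinyl carbon bearing the methoxy group, and C3 is the middle carbon of the ketene unit, doubly bonded to both C9 and its oxygen. The cyanophenyl group is drawn alike on both sides, and it stays on C1.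

Here energies are given in electronic energy at B3LYP-D3(BJ)/def2-SVP in the gas phase, unless something else is named, and a barrier is counted from the minimum at the reactant end of the path. As for the bonds, the charges are IAO charges and the bond orders are of Wiberg's kind, in the IAO basis. Along the path the bonds change in one stage. C3-C4 is the bond to watch: at 27% of the stretch of the path in which the bonds change the electronic energy at B3LYP-D3(BJ)/def2-SVP in the gas phase is 12.2 kcal/mol above the minimum at the reactant end of the path, with C3-C4 at 1.75 Å (bond order 0.77). By which point of the stretch has C3-C4 reached the middle of its change? C3-C4 has made half of its change by 55% of the stretch of the path in which the bonds change. Where does the transition state lie? In the calculation, 58% of that stretch lies before the transition state. How far has the breaking bond come there? Early or late is judged here by the bond order: the breaking bond has come 56% of its way at the transition state (early under 40%, late over 60%), which makes it central; the place on the way, in per cent of the stretch, is a second measure. What do C3 and C4 show at that point? At 58% of the stretch of the path in which the bonds change the electronic energy at B3LYP-D3(BJ)/def2-SVP in the gas phase is 21.4 kcal/mol above the minimum at the reactant end of the path, with C3-C4 at 2.08 Å (bond order 0.41). How high is the barrier of this step? The calculation gives a barrier of 21.4 kcal/mol above the minimum at the reactant end of the path, in electronic energy at B3LYP-D3(BJ)/def2-SVP in the gas phase. Beside it stands a barrier of 25.1 kcal/mol above the minimum at the reactant end of the path, in electronic energy at ωB97M-V/def2-TZVP//B3LYP-D3(BJ)/def2-SVP in the gas phase.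

Beyond the saddle point, C3 and C4 are again the atoms to look at: at 96% of the stretch of the path in which the bonds change the electronic energy at B3LYP-D3(BJ)/def2-SVP in the gas phase is 9.3 kcal/mol above the minimum at the reactant end of the path, with C3-C4 at 2.48 Å (bond order 0.09). The path goes on beyond the point at 96% of that stretch: the energy there is still 11.6 kcal/mol above the minimum at the product end of the path. The step has a -2.3 kcal/mol reaction energy between the minima at the two ends of the path, in electronic energy at B3LYP-D3(BJ)/def2-SVP in the gas phase.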